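`Cl[C:7]([CH:4]=[CH2:3])=[CH2:6].O=C[CH:2]=[CH2:9]>>O=C[C@H:2]1[CH2:3][CH:4]=[C:7](Cl)[CH2:6][CH2:9]1`

`CS(=O)(=O)[C:7]([CH:4]=[CH2:3])=[CH2:6].O=C[CH:2]=[CH2:9]>>CS(=O)(=O)[C:7]1=[CH:4][CH2:3][C@@H:2](C=O)[CH2:9][CH2:6]1`

The two reactions drawn here belong to one class: read from left to right, each is a Diels-Alder reaction.

Same in both: one partner is acrolein, whose C2-C9 double bond reacts while its formyl group stays on C2, untouched. The other molecule has the same four-carbon diene chain in both reactions, C3, C4, C7, C6 in that order, with C3 and C6 as its methylene ends. Two bonds form in each reaction: C3-C2 and C6-C9. No bond breaks outright. C3-C4 drops to a single bond, C7-C6 drops to a single bond, C2-C9 drops to a single bond, and C4-C7 rises to a double bond. The one change is the group on C7. The chloro member has a chlorine atom there; the methylsulfonyl member has a sulfur atom bonded to C7, to a methyl group and to two oxygens. C7 is an inner carbon of the diene: it gains no new bond partner, and its neighbour C6 is one end of a new bond. Each product is a cyclohexene, a six-membered ring of C2, C3, C4, C7, C6 and C9, with its double bond between C4 and C7. The formyl group sits on C2, and the chlorine atom or the methylsulfonyl group sits on C7, opposite C2 across the ring.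

Every barrier below is an electronic energy in the gas phase; two barriers that lie 1.0 kcal/mol or less apart count as too close to call; for either member a barrier is the height above the separated molecules; both levels are asked on one set of geometries, optimised at B3LYP-D3(BJ)/def2-SVP.

For the chloro member the barrier at B3LYP-D3(BJ)/def2-SVP is 9.8 kcal/mol, for the methylsulfonyl member it is 5.5 kcal/mol; between the two lies a gap of 4.3 kcal/mol, the methylsulfonyl member being the lower.

At ωB97M-V/def2-TZVP the calculation gives 17.0 kcal/mol for the chloro member and 13.2 kcal/mol for the methylsulfonyl member; between the two lies a gap of 3.8 kcal/mol, the methylsulfonyl member being the lower.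

With the change of level the chloro member's barrier moves by +7.2 kcal/mol and the methylsulfonyl member's by +7.7 kcal/mol; the methylsulfonyl member's barrier less the chloro member's makes a gap of -4.3 kcal/mol before the change and of -3.8 kcal/mol after, a move of 0.5 kcal/mol.

Among 3,504 counted pairs that 3,747 reactions of the class form, the same change of level moves a barrier by 6.8 kcal/mol in the median and a pair's gap by 0.4 kcal/mol, sizes without sign; eight of ten gaps move by 0.8 kcal/mol or less; counted over the 2,050 pairs whose gap is called at B3LYP-D3(BJ)/def2-SVP: the same order at ωB97M-V/def2-TZVP in 1,708, the other order in 3, too close to call in 339; this pair is one of those counted.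

When a further pair of the class is taken up, what the gap is at B3LYP-D3(BJ)/def2-SVP serves as the estimate at ωB97M-V/def2-TZVP, and 0.8 kcal/mol is what eight of ten keep within; a barrier by itself moves by 6.8 kcal/mol in the median, at least twice as far as a gap (0.4 kcal/mol); these numbers leave aside how near either level comes to the truth.

For this pair the gap's move is 0.5 kcal/mol: within the 0.8 kcal/mol of eight in ten; the order of the two holds, with the methylsulfonyl member the lower at B3LYP-D3(BJ)/def2-SVP as at ωB97M-V/def2-TZVP.

How often such an estimate holds was counted on some computed cases of the class; for further cases it may hold less often.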